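Student: My notes give several numbers for the barrier of this step, `COC(OC)[C:7]#[N+:5][N-:6]/[CH:3]=[CH:8]/C>>COC(OC)[C:7]1=[N:5][N:6]=[CH:3][C@H:8]1C`, so which one is the barrier?

Tutor: Let us begin with the bonds, because they tell us what the saddle point lies between. C7-C8 forms, and no bond breaks in the drawing. N6-C3 rises to a double bond. C3-C8 drops to a single bond. C7-N5 is drawn triple on the left and double on the right. The reactant is an open chain, and the product holds a five-membered ring. C7 carries the dimethoxymethyl group, and C8 carries the methyl group.

The step drawn here, read from left to right, is a 1,5-electrocyclisation of an N-vinyl nitrile imine.

Now your question splits into smaller ones. How high is the saddle point? Does that height change with the kind of energy we quote? And from which point do we count it? All the figures that come now belong to one and the same saddle point.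

We need a convention before any figure: the level is ωB97M-V/def2-TZVP//B3LYP-D3(BJ)/def2-SVP in the gas phase, the energies are given in electronic energy and a barrier is counted from the reactant at its lowest located minimum, unless something else is named. On that footing, the calculation gives a barrier of 14.1 kcal/mol at ωB97M-V/def2-TZVP//B3LYP-D3(BJ)/def2-SVP in the gas phase, in electronic energy, above the reactant at its lowest located minimum.

Now we walk along the kinds of energy, one at a time. The first stop on the walk is a barrier of 13.3 kcal/mol at ωB97M-V/def2-TZVP//B3LYP-D3(BJ)/def2-SVP in the gas phase, in electronic energy with zero-point energy, above the reactant at its lowest located minimum. The second stop is a barrier of 12.7 kcal/mol at ωB97M-V/def2-TZVP//B3LYP-D3(BJ)/def2-SVP in the gas phase, in enthalpy, above the reactant at its lowest located minimum.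

The free energy of activation is the gap in Gibbs energy between the saddle point and the starting structure, each with its enthalpy and its temperature-weighted entropy term. For this quantity the calculation has a barrier of 14.3 kcal/mol at ωB97M-V/def2-TZVP//B3LYP-D3(BJ)/def2-SVP in the gas phase, in free energy (harmonic, 1 atm), above the reactant at its lowest located minimum. The treatment of low modes is the next choice, and with it we reach a barrier of 14.0 kcal/mol at ωB97M-V/def2-TZVP//B3LYP-D3(BJ)/def2-SVP in the gas phase, in free energy (low modes after Grimme, 1 atm), above the reactant at its lowest located minimum. The standard state is the last choice on our walk. One entry for it is a barrier of 14.3 kcal/mol at ωB97M-V/def2-TZVP//B3LYP-D3(BJ)/def2-SVP in the gas phase, in free energy (harmonic, 1 M), above the reactant at its lowest located minimum. Its partner is a barrier of 14.0 kcal/mol at ωB97M-V/def2-TZVP//B3LYP-D3(BJ)/def2-SVP in the gas phase, in free energy (low modes after Grimme, 1 M), above the reactant at its lowest located minimum.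

What about the starting point of the count? The step starts from one molecule, and the path begins in a minimum of its own. The count from that start comes out as a barrier of 14.1 kcal/mol at ωB97M-V/def2-TZVP//B3LYP-D3(BJ)/def2-SVP in the gas phase, in electronic energy, above the minimum at the reactant end of the path.

Where does the step lead? It leads to the ring, `COC(OC)C1=NN=C[C@H]1C`.

The step has a reaction energy of -49.9 kcal/mol at ωB97M-V/def2-TZVP//B3LYP-D3(BJ)/def2-SVP in the gas phase, in electronic energy, between the minima at the two ends of the path.

The calculation also has a reaction energy of -37.9 kcal/mol at B3LYP-D3(BJ)/def2-SVP in the gas phase, in electronic energy, between the minima at the two ends of the path.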